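`O=[N+]([O-])[C:1](/[CH:3]=[CH:5]/COC[CH:7]=[CH2:2])=[CH2:9]`

Two new bonds have to be made in this step, C5-C7 and C9-C2, and none of the drawn bonds breaks outright: `O=[N+]([O-])[C:1](/[CH:3]=[CH:5]/COC[CH:7]=[CH2:2])=[CH2:9]>>O=[N+]([O-])[C:1]1=[CH:3][C@H:5]2COC[C@@H:7]2[CH2:2][CH2:9]1`. C5-C3 drops to a single bond, as do C1-C9 and C7-C2, while C3-C1 rises to a double bond. The nitro group stands on C1, which lies inside the four-carbon unit C9, C1, C3, C5. The pair C7 and C2 is tied to that unit through a chain holding the ether oxygen. The product contains a six-membered carbon ring bearing the nitro group, fused to a five-membered ring that holds the oxygen.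

As drawn, from left to right, this step is an intramolecular Diels-Alder reaction. The saddle point in the calculation has a trans ring fusion.

How high does that saddle point stand? The word barrier, for one and the same saddle point, can stand for several numbers, each correct for the count it names. So two questions come with it: from which minimum is the count made, and what does the level of theory do to the result?

Unless something else is named, an energy here is an electronic energy at ωB97M-V/def2-TZVP on geometries from B3LYP-D3(BJ)/def2-SVP in the gas phase and a barrier is counted from the reactant at its lowest located minimum. On that convention the step has a barrier of 21.5 kcal/mol in electronic energy above the reactant at its lowest located minimum at ωB97M-V/def2-TZVP//B3LYP-D3(BJ)/def2-SVP in the gas phase.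

The zero deserves a closer look, since this is one molecule and there are no separated partners to count from. The minimum at the reactant end of the path is a starting point of its own. Counted from there, the same saddle point carries a barrier of 19.7 kcal/mol in electronic energy above the minimum at the reactant end of the path at ωB97M-V/def2-TZVP//B3LYP-D3(BJ)/def2-SVP in the gas phase.

Now the level, with the geometries held as they are. One set of structures, the saddle point and the minima on both sides as optimised at B3LYP-D3(BJ)/def2-SVP, gives a barrier in electronic energy above the reactant at its lowest located minimum in the gas phase of 17.5 kcal/mol at B3LYP-D3(BJ)/def2-SVP, 16.0 kcal/mol at B3LYP-D3(BJ)/6-31G(d), 22.0 kcal/mol at ωB97X-D/def2-TZVP and 21.5 kcal/mol at ωB97M-V/def2-TZVP. Set against the level of the geometries themselves, the two remaining comparisons read as follows for the smaller basis and for the other functional. First, in electronic energy in the gas phase, the change from B3LYP-D3(BJ)/def2-SVP to B3LYP-D3(BJ)/6-31G(d)//B3LYP-D3(BJ)/def2-SVP lowers the barrier, counted from the reactant at its lowest located minimum, by 1.5 kcal/mol. Second, in electronic energy in the gas phase, the change from B3LYP-D3(BJ)/def2-SVP to ωB97X-D/def2-TZVP//B3LYP-D3(BJ)/def2-SVP raises the barrier, counted from the reactant at its lowest located minimum, by 4.5 kcal/mol.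

What remains is where the step leads, the fused bicyclic product `O=[N+]([O-])C1=C[C@H]2COC[C@@H]2CC1`. The path has a reaction energy of -40.6 kcal/mol in electronic energy between the minima at the two ends of the path at B3LYP-D3(BJ)/def2-SVP in the gas phase. It also has a reaction energy of -43.3 kcal/mol in electronic energy between the minima at the two ends of the path at ωB97M-V/def2-TZVP//B3LYP-D3(BJ)/def2-SVP in the gas phase.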